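`[H]/N=[C:8]1\[CH-:7][C@H:5](C#N)[N+:6]1(C)C`

Between N6-C5 and C7-C5, which bond has to be broken and which has to be made up to a double bond in `[H]/N=[C:8]1\[CH-:7][C@H:5](C#N)[N+:6]1(C)C>>[H]/N=[C:8](\[CH:7]=[CH:5]\C#N)[N:6](C)C`? A carbon-nitrogen bond breaks and a carbon-carbon single bond becomes a double bond: this step and the other members of its class, steps that start from one molecule, taken from a public data set and computed anew, share this pattern of bonds. Of a structure only the changing bonds, and which of them have an atom in common, decide on membership; 10 non-hydrogen atoms is the largest member's size.

What is the starting molecule? It is a four-membered ring of N6, C5, C7 and C8. N6 carries two methyl groups and a formal positive charge. C7 carries one hydrogen and a formal negative charge. C5, a stereocentre as drawn, carries one hydrogen and the cyano group. C8 is bonded to both C7 and N6, and outside the ring it carries a nitrogen with one hydrogen on it, joined to C8 by a double bond.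

What is new in the product? N6-C5 breaks and the ring opens to a chain. C7-C5 rises to a double bond, drawn with C8 and the cyano group trans across it. N6 now bears no formal charge and has three bonds, to its two methyl groups and to C8. C7 bears no formal charge either.

What do the reacting atoms form at the saddle point? N6, C5, C7 and C8 form a ring of four atoms there.

Barriers from the minimum at the reactant end of the path, in electronic energy, in the gas phase, on geometries optimised at B3LYP-D3(BJ)/def2-SVP. At M06-2X/def2-TZVP this step's barrier is 16.8 kcal/mol, at ωB97M-V/def2-TZVP 15.9 kcal/mol: a move by -0.9 kcal/mol. In its class, 87 steps computed alike, the same change comes to -0.9 kcal/mol in the median and to between -1.5 kcal/mol and -0.3 kcal/mol in eight of ten: this step lies inside that span. With the median of the class added, the barrier at M06-2X/def2-TZVP met the one at ωB97M-V/def2-TZVP within 0.6 kcal/mol in eight of ten or more of the counted steps; the same sum and allowance serve for a next step computed alike. Taken as it is, this step's barrier at M06-2X/def2-TZVP misses the one at ωB97M-V/def2-TZVP by 0.9 kcal/mol; adding the median gives 15.9 kcal/mol and leaves 0.0 kcal/mol: within the allowance. This step belongs to the 87 steps counted.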